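The bonds that have to be made and broken are read from the labelled reaction `C[CH:9]=[C:6]=O.CC(C)[CH:3]=[O:4]>>CC(C)[C@H:3]1[C@H:9](C)[C:6](=O)[O:4]1`. As drawn, from left to right, this step is a [2+2] cycloaddition of a ketene with a carbonyl compound to a beta-lactone. The left side holds two molecules. One is methylketene, `C[CH:9]=[C:6]=O`, in which C9 is doubly bonded to C6 and C6 is doubly bonded to an oxygen atom. The other is the aldehyde isobutyraldehyde, `CC(C)[CH:3]=[O:4]`, with its carbonyl group made up of C3 and O4. The right side holds one molecule, `CC(C)[C@H:3]1[C@H:9](C)[C:6](=O)[O:4]1`, a lactone with a four-membered ring. Two bonds are new on the product side: C9-C3 forms between the two carbon atoms, and C6-O4 forms between the ketene carbon and the aldehyde oxygen. The double bond C9-C6 drops to a single bond, and the double bond C3-O4 drops to a single bond as well. The methyl group stands on C9 and the isopropyl group on C3. Both of these carbon atoms are stereocentres in the product as drawn, each with its configuration specified. The level is B3LYP-D3(BJ)/def2-SVP in the gas phase, for geometries and harmonic frequencies too; both reaction energies are differences between the separate, relaxed molecules of the two sides, product side less reactant side; in this class two molecules become one. For this step the calculation gives a reaction energy of -34.4 kcal/mol in electronic energy and of -29.4 kcal/mol with zero-point energy: its correction is +5.0 kcal/mol. Every vibration keeps some energy even at absolute zero, its zero-point energy; where two molecules join, part of their translation and rotation turns into new vibrations, which add to the product side's zero-point energy. For the 22,029 computed steps of whatever class in which two molecules become one, the largest with 28 non-hydrogen atoms, the corrections have their median at +4.5 kcal/mol; +3.4 kcal/mol to +5.6 kcal/mol holds four in five; for a step whose class is not counted, that gives: electronic reaction energy plus 4.5 kcal/mol, margin 1.1 kcal/mol. That margin comes from the classes counted, most of them cycloadditions, and holds less often outside them. The 383 steps counted for this class have their median correction at +4.8 kcal/mol, and four in five of the corrections lie between +4.2 kcal/mol and +5.2 kcal/mol; this step lies inside that range. With the class known, add 4.8 kcal/mol to a further step's electronic reaction energy to get the one with zero-point energy, with a margin of 0.6 kcal/mol (how far that range reaches from its median); it is the correction's spread that the margin measures: how accurate the reaction energy is at this level is another matter. This step by the coarser rule: -29.9 kcal/mol, against -29.4 kcal/mol from the calculation, a gap of 0.5 kcal/mol, inside that rule's margin of 1.1 kcal/mol. The class's rule, worked likewise: -34.4 kcal/mol plus 4.8 kcal/mol gives -29.6 kcal/mol, 0.2 kcal/mol from the computed -29.4 kcal/mol, inside the class's margin of 0.6 kcal/mol; here the class's rule comes nearer.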